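A: The forecaster could see two drawn structures, `c1ccc(O/[CH:6]=[CH:3]\[CH2:1][O:2][CH:4]=[CH2:9])cc1` and `c1ccc(O[C@@H:6]([CH2:9][CH:4]=[O:2])[CH:3]=[CH2:1])cc1`, the list of bonds that change, and the note that the reacting atoms close a ring of six in a boat shape. It could see no energy, no length and no bond order.

B: Then read the drawing for me.

A: C9 is the methylene end of the vinyl group on O2, and C6 is the alkene carbon that bears the phenoxy group. C9-C6 forms. O2-C1 breaks. In the same step C4-O2 rises to a double bond, giving the aldehyde, and C1-C3 rises to a double bond, giving the terminal vinyl group. C9-C4 drops to a single bond, and so does C3-C6.

B: What did it make of the phenoxy group?

A: The forecaster reasoned that an oxygen substituent on C6 should steady positive charge on the allyl part as the carbon-oxygen bond gives way. It therefore expected a stretched breaking bond and a forming bond that would still be long. Both bonds should stand near the middle of their change, so it guessed a central transition state.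

B: And the height of the climb?

A: The forecaster argued that a boat should cost something above the chair that such a shift would usually take. It also thought that the functional would give barriers on the high side. The cis alkene, it reasoned, would put the phenoxy group in an awkward place in a chair, so the boat should suffer by comparison to a smaller degree than in a bare system.

B: Geometry ahead of energy, then. Where does the carbon-oxygen bond start from?

A: The optimised reactant has O2-C1 at 1.43 Å at the reactant end of the path. At the saddle point the structure shows O2-C1 at 2.08 Å at the transition state. On that distance, the forecast of 2.02 Å for O2-C1 came out 0.06 Å too short, which counts as a hit.

B: And the new carbon-carbon contact?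

A: There the calculation finds C9-C6 at 2.50 Å, on its way to C9-C6 at 1.54 Å at the product end of the path. The blind forecast of 2.30 Å for C9-C6 at the transition state came out 0.20 Å too short.

B: Lengths of different bonds are awkward to set side by side. How far has each come?

A: A convention for that: bond orders are Wiberg bond orders in the IAO basis and charges are IAO charges, at B3LYP-D3(BJ)/def2-SVP. The saddle point carries a bond order of 0.31 for O2-C1 at the transition state and a bond order of 0.26 for C9-C6. In terms of progress, O2-C1 has made 67% of its change in bond order, while C9-C6 has made 27% of its change in bond order. Against the guess that both bonds would stand near the middle of their change, O2-C1 lies past the middle and C9-C6 falls short of it.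

B: And the four bonds that only change their order?

A: The computed values are a bond order of 1.46 for C4-O2, a bond order of 1.48 for C1-C3 and a bond order of 1.50 for C9-C4. The remaining one shows a bond order of 1.42 for C3-C6.

B: Where does that place the saddle point along the path?

A: Over the pair, the two forming and breaking bonds have made 47% of their change in bond order on average. As to its position, the blind forecast that the transition state would be central holds: the saddle point is central.

B: Does the path have any stop on the way?

A: The path has a single stage.

B: Now the energies. Counted how?

A: To fix the terms, what follows is free energy (low modes after Grimme, 1 M) at ωB97X-D/def2-TZVP on geometries from B3LYP-D3(BJ)/def2-SVP in the gas phase wherever nothing else is named, with each barrier counted from the minimum at the reactant end of the path. The end of the path lies at a reaction energy of -14.3 kcal/mol in free energy (low modes after Grimme, 1 M) between the minima at the two ends of the path at ωB97X-D/def2-TZVP//B3LYP-D3(BJ)/def2-SVP in the gas phase.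

B: And the climb to the boat?

A: The calculation gives a barrier in free energy (low modes after Grimme, 1 M) above the minimum at the reactant end of the path at ωB97X-D/def2-TZVP//B3LYP-D3(BJ)/def2-SVP in the gas phase that comes to 36.5 kcal/mol. Against that value, the blind forecast of 34.0 kcal/mol for the barrier in free energy (low modes after Grimme, 1 M) above the minimum at the reactant end of the path at ωB97X-D/def2-TZVP//B3LYP-D3(BJ)/def2-SVP in the gas phase came out 2.5 kcal/mol too low.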